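Let us begin with what the forecaster has in front of it: the structures, the list of bonds that change, and the question being asked. It has no number from the calculation, neither a length nor an energy. We put the same drawing on the board: `C[C:6]1=[CH:1][CH2:8][CH:10]=[C:7](c2cc(F)cc(F)c2)[CH2:3]1>>C[c:6]1[cH:1][cH:8][cH:10][c:7](-c2cc(F)cc(F)c2)[cH:3]1.[H][H]`.

As drawn, from left to right, this step is a loss of dihydrogen from a cyclohexa-1,4-diene to an arene.

We read the drawing together. The ring has six atoms. C6 carries the methyl group and C7 carries the difluorophenyl group. C3 lies between C6 and C7, and C8 lies between C1 and C10, so these two carbons stand opposite each other in the ring. H3 sits on C3 and H8 sits on C8. The bond H8-H3 forms, while H8-C8 and C3-H3 break.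

Now we follow the forecaster's reasoning. It pictured the two hydrogens leaving in one movement with the ring collapsing into the arene. The forecaster reasoned that the substituents should matter mildly to the barrier, with neither of them on a carbon that loses a hydrogen. It thought the difluorophenyl group should lend the transition state some stabilization through conjugation with the new arene. It expected a barrier somewhat under that of the bare diene. For the geometry, the forecaster reasoned that the ring should flatten late, with the bond between the hydrogens already well formed at the transition state. It expected both carbon-hydrogen bonds to be strongly stretched. The forecaster concluded that making and breaking would both be advanced and that neither would be complete. It expected a central transition state.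

So we turn to the calculation and go straight to the saddle point. The optimised structure there has a single imaginary frequency of 1449i cm-1. The path has a single stage. We look at what moves in that mode. Of the stretching of the three forming and breaking bonds in the imaginary mode, H8-H3 makes up 47%. Of the stretching of the three forming and breaking bonds in the imaginary mode, H8-C8 makes up 25%. Of the stretching of the three forming and breaking bonds in the imaginary mode, C3-H3 makes up 28%.

Next we take the bond between the two hydrogens. The calculation has H8-H3 measuring 0.76 Å at the product end of the path and H8-H3 measuring 1.03 Å at the transition state. The forecast of 0.98 Å for H8-H3 is 0.05 Å shorter than the calculated value and counts as a hit.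

Now we move to the carbon at the C3 end of the ring. Here the computed path has C3-H3 measuring 1.11 Å at the reactant end of the path and C3-H3 measuring 1.50 Å at the transition state. The forecast of 1.48 Å for C3-H3 is 0.02 Å shorter than the calculated value and counts as a hit.

Across the ring, the partner bond begins with H8-C8 measuring 1.11 Å at the reactant end of the path. H8-C8 at the transition state, 1.51 Å, and C3-H3, 1.50 Å, are about the same.

Lengths alone leave us without a common yardstick for bonds of different kinds, so we write one on the board: the bond orders are of Wiberg's kind, in the IAO basis and the charges are IAO charges, at B3LYP-D3(BJ)/def2-SVP. The three bonds we have been following show H8-H3 with a bond order of 0.43 at the transition state, H8-C8 with a bond order of 0.45 and C3-H3 with a bond order of 0.46. Around the ring, the two drawn double bonds show C1-C6 with a bond order of 1.67 and C7-C10 with a bond order of 1.62. The ring bonds at C8 show C8-C1 with a bond order of 1.19 and C8-C10 with a bond order of 1.20. The ring bonds at C3 show C6-C3 with a bond order of 1.17 and C3-C7 with a bond order of 1.16.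

We also want the charges on the departing atoms. The calculation has H8 with a charge of 0.14 e at the reactant end of the path and H8 with a charge of 0.03 e at the transition state. On the other hydrogen we find H3 with a charge of 0.13 e at the reactant end of the path and H3 with a charge of 0.04 e at the transition state. The carbons that hold them show C8 with a charge of -0.24 e at the reactant end of the path and C8 with a charge of -0.15 e at the transition state, and across the ring C3 with a charge of -0.25 e at the reactant end of the path and C3 with a charge of -0.16 e at the transition state.

How far along is each bond, then? H8-H3 has covered 43% of the way to its product bond order. H8-C8 has covered 51% of the way to its product bond order, and C3-H3 has covered 50% of the way to its product bond order. H8-C8 and C3-H3 are about equally far along at the transition state, and along the path H8-C8 and C3-H3 change together. On average the three forming and breaking bonds stand at 48% of their change in bond order at the transition state. The blind forecast that the transition state would be central holds: the transition state is central.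

That leaves the energies, and we fix the convention on the board: barriers are counted from the reactant at its lowest located minimum; unless something else is named they are given in electronic energy, in the gas phase, at PBE0-D3(BJ)/def2-TZVP//B3LYP-D3(BJ)/def2-SVP. Between the two sides of the equation the calculation gives a 2.7 kcal/mol reaction energy in electronic energy between the separate, relaxed molecules of the two sides at PBE0-D3(BJ)/def2-TZVP//B3LYP-D3(BJ)/def2-SVP in the gas phase.

We check the medium next. Going from the gas phase to the SMD (solvation model based on density) continuum model of acetonitrile at B3LYP-D3(BJ)/def2-SVP, in electronic energy, moves the barrier, counted from the reactant at its lowest located minimum, by 0.0 kcal/mol, which counts as about the same. Going from the gas phase to the SMD (solvation model based on density) continuum model of toluene at B3LYP-D3(BJ)/def2-SVP, in electronic energy, moves the barrier, counted from the reactant at its lowest located minimum, by 0.2 kcal/mol, which counts as about the same.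

Finally we come to the height of the barrier itself, across the functionals. Keeping the structures of the saddle point and of the minima on both sides as B3LYP-D3(BJ)/def2-SVP gave them, the barrier in electronic energy above the reactant at its lowest located minimum in the gas phase is 46.5 kcal/mol at B3LYP-D3(BJ)/def2-SVP, 50.9 kcal/mol at M06-2X/6-311+G(d,p), 52.2 kcal/mol at M06-2X/6-31G(d), 50.0 kcal/mol at ωB97M-V/def2-TZVP and 46.4 kcal/mol at PBE0-D3(BJ)/def2-TZVP. The blind forecast of 43.0 kcal/mol for the barrier in electronic energy above the reactant at its lowest located minimum at PBE0-D3(BJ)/def2-TZVP//B3LYP-D3(BJ)/def2-SVP in the gas phase lies 3.4 kcal/mol under the calculated value.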